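The step `CCC(=O)[C:5]1=[C:8](c2ccccc2)[O:6][C:1](=[O:10])[C:2]1=[O:3]>>CCC(=O)[C:5]([C:8](c1ccccc1)=[O:6])=[C:2]=[O:3].[C-:1]#[O+:10]` has two bonds to break, O6-C1 and C1-C2, and it joins no atoms that start apart. Both of these bonds end at C1, so C1 leaves the ring. The reactant `CCC(=O)[C:5]1=[C:8](c2ccccc2)[O:6][C:1](=[O:10])[C:2]1=[O:3]` is a five-membered ring of four carbons and one oxygen, running from C1 to C2, C5, C8 and O6 and back to C1. C1 carries the exocyclic oxygen O10 and C2 carries the exocyclic oxygen O3, so two carbonyl carbons are directly bonded to each other, and C1 is also the carbonyl carbon of a cyclic ester. C5 bears the propanoyl group and C8 bears the phenyl group, and the ring double bond C5-C8 joins these two carbons.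

Take C1 and O10 out of the ring, and an open chain remains: O6 on C8, then C5, then C2 with O3. The bonds of this chain have to be redrawn. O6 has lost its link to C1, and O6-C8 rises to a double bond. C5-C8 drops to a single bond. C2 has lost C1 as well, and C2-C5 rises to a double bond. C2 now stands between C5 and O3 as the middle carbon of a ketene. The departing pair is carbon monoxide, `[C-:1]#[O+:10]`, drawn with a triple bond, a formal negative charge on C1 and a formal positive charge on O10. The organic product `CCC(=O)[C:5](=[C:2]=[O:3])[C:8](=[O:6])c1ccccc1` is a ketene whose carbon C5 holds the propanoyl group and the benzoyl group, and the only ring left in it is the phenyl ring. How high, then, is the saddle point between the ring and these two products?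

Energies are electronic, at B3LYP-D3(BJ)/def2-SVP; the barrier is counted from the minimum at the reactant end of the path; each number in a solvent rests on single points at the gas-phase geometries and is set against the gas phase; 0.5 kcal/mol or less counts as about the same. For this loss of carbon monoxide the calculation finds a barrier of 32.8 kcal/mol in the gas phase. In the conductor-like model acetonitrile raises the barrier by 0.6 kcal/mol and toluene raises it by 0.3 kcal/mol: the second counts as about the same as in the gas phase. In SMD acetonitrile raises the barrier by 1.9 kcal/mol and toluene raises it by 1.8 kcal/mol. The two continuum models part most for toluene: SMD gives a barrier 1.5 kcal/mol higher than the conductor-like model. By charge is meant the IAO charge. The labelled atoms are the ring atoms C1, C2, C5, C8 and O6 and the two carbonyl oxygens O3 and O10: at them O6-C1 and C1-C2 break, O6-C8 and C2-C5 rise to double bonds, C5-C8 drops to a single bond, C1-O10 goes from double to triple as drawn, and C2-O3 is drawn double on both sides of the arrow. At the transition state the labelled atoms bear about as much charge, signs aside, as at the reactant end of the path. In every 100 steps computed alike whose labelled atoms bear about as much charge, signs aside, at the transition state, acetonitrile in the conductor-like model lowers the barrier in 51, raises it in 16 and leaves it about the same in 33: this step belongs to the 16 with the higher barrier; in SMD acetonitrile raises this step's barrier.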